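`C[C:2]([CH:7]=[CH2:4])=[CH2:6].O=[N+]([O-])[CH:9]=[CH2:3]>>C[C:2]1=[CH:7][CH2:4][CH2:3][C@@H:9]([N+](=O)[O-])[CH2:6]1`

`F[C:2]([CH:7]=[CH2:4])=[CH2:6].O=[N+]([O-])[CH:9]=[CH2:3]>>O=[N+]([O-])[C@@H:9]1[CH2:6][C:2](F)=[CH:7][CH2:4][CH2:3]1`

As drawn, from left to right, either reaction is a Diels-Alder reaction.

Both reactions share one partner: nitroethylene, a two-carbon alkene with the nitro group on C9 and a bare methylene end at C3. Both dienes also share one skeleton, a chain of four carbons running C6, C2, C7, C4, with a double bond at each end of the chain, C2-C6 and C4-C7. In each reaction two new carbon-carbon bonds form: C4-C3 forms and C6-C9 forms. No bond breaks outright. C2-C6, C4-C7 and C3-C9 each drops to a single bond, and C7-C2 rises to a double bond. A six-membered ring closes through C2, C7, C4, C3, C9 and C6.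

The one change is the group on C2. In the methyl member the diene is isoprene, with a methyl group there. In the fluoro member a fluorine atom stands in its place. C2 itself takes part in neither new bond, and it stands next to C6, a carbon that gains one. The methyl member ends as a nitro-substituted methylcyclohexene, the fluoro member as its fluoro counterpart: in each ring the double bond joins C2 and C7, and C6 alone separates C2 from the nitro-bearing C9.

No lower barrier is named where the two lie within 1.0 kcal/mol; the numbers compared are barriers at B3LYP-D3(BJ)/def2-SVP in the gas phase; both kinds of energy are computed on one set of geometries, optimised at B3LYP-D3(BJ)/def2-SVP, with the harmonic frequencies from there; either member's barrier starts from the separated molecules; a free energy here means 298.15 K and an ideal gas at 1 atm for every molecule; from two separated molecules a barrier in free energy also counts the free motion that is lost when the two move as one at the saddle point, which the electronic energy leaves out.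

The barriers in electronic energy are 7.2 kcal/mol for the methyl member and 10.4 kcal/mol for the fluoro member: the two lie 3.2 kcal/mol apart, and the methyl member has the lower barrier.

In free energy the barrier is 22.0 kcal/mol for the methyl member and 25.5 kcal/mol for the fluoro member; the methyl member's is the lower by 3.5 kcal/mol.

Going from electronic energy to free energy, the barrier of the methyl member moves by +14.8 kcal/mol, that of the fluoro member by +15.1 kcal/mol; taken as the fluoro member's barrier less the methyl member's, the gap is +3.2 kcal/mol in electronic energy and +3.5 kcal/mol in free energy, a move of 0.3 kcal/mol.

Over 3,505 counted pairs, made of 3,749 reactions of this class, a single barrier moves by a median of 15.0 kcal/mol, the gap of a pair by a median of 0.3 kcal/mol, signs left aside; eight of ten gaps stay within 0.7 kcal/mol; 2,051 of the pairs have a gap that is called in electronic energy: in free energy the order is kept in 1,832 of these, turned round in 1 and too close to call in 218; this pair is among those counted.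

Where a further pair of the class comes in, what the gap is in electronic energy serves as the estimate in free energy, and eight of ten stay within 0.7 kcal/mol of that; against a gap's 0.3 kcal/mol, a barrier's own median move is 15.0 kcal/mol: twice as much or more; none of these numbers says how accurate the harmonic treatment is.

Worked on this pair: a move of 0.3 kcal/mol, within the allowance of 0.7 kcal/mol; the methyl member has the lower barrier in electronic energy and in free energy alike: the order holds.

How often such an estimate holds was counted on some computed cases of the class; for further cases it may hold less often.

With the geometries unchanged, a better level, ωB97M-V/def2-TZVP, gives electronic barriers of 15.1 kcal/mol for the methyl member and 17.5 kcal/mol for the fluoro member.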